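`C=C[N:9]=[N+:6]=[N-:4].CC(=O)N(C)C[C:2]#[CH:7]>>C=C[n:9]1[n:6][n:4][c:2](CN(C)C(C)=O)[cH:7]1`

`C[N:9]=[N+:6]=[N-:4].CC(=O)N(C)C[C:2]#[CH:7]>>CC(=O)N(C)C[c:2]1[n:4][n:6][n:9](C)[cH:7]1`

Taken from left to right as drawn, the one reaction is a 1,3-dipolar cycloaddition of an azide to an alkyne and so is the other.

Both the vinyl member and the methyl member use the same alkyne: a terminal triple bond between C2 and C7, with C7 carrying hydrogen and C2 carrying a methylene group that leads to an amide nitrogen with a methyl group and an acetyl group on it. Each left-hand side holds this alkyne and one organic azide, a chain of three nitrogens, N9, N6 and N4, with the formal positive charge on N6 and the negative one on N4. Each right-hand side is a single molecule built round a five-membered ring of N9, N6, N4, C2 and C7. The right-hand side has two bonds that the left-hand side lacks: N9-C7 forms and N4-C2 forms. No atom leaves either molecule. C7-C2 is a triple bond on the left and a ring bond on the right, and N9-N6 and N6-N4, drawn double on the left, are ring bonds on the right too. The one group changed is the substituent on N9: a vinyl group in the vinyl member, a methyl group in the methyl member. On the left it sits on the azide end N9, and on the right on the ring nitrogen N9. On both sides it stands directly on an atom whose bonds change.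

Both reaction energies are defined alike: the difference between the separate, relaxed molecules of the two sides, with the left-hand side subtracted; the structures of reactants and products were optimised once, at B3LYP-D3(BJ)/def2-SVP, and their harmonic frequencies come from that level too; lower means more negative or less positive, and a lower member is named only where the two differ by more than 1.0 kcal/mol; only the kind of energy changes; level and medium stay B3LYP-D3(BJ)/def2-SVP and the gas phase; each free energy is that of ideal gases at 1 atm and 298.15 K; both reactions join two molecules into one; the entropy lost with the free motion of two molecules enters only the free energy, with a plus sign.

Taken in electronic energy, the reaction energy is -76.4 kcal/mol in the vinyl member's case and -79.4 kcal/mol in the methyl member's: a difference of 3.0 kcal/mol, and the methyl member lies lower.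

In free energy the reaction energy of the vinyl member is -58.3 kcal/mol and that of the methyl member -61.3 kcal/mol; the two differ by 3.0 kcal/mol, with the methyl member the lower.

On paper, the methyl member's reaction forwards and the vinyl member's backwards add up to an exchange, whose energy is the methyl member's reaction energy less the vinyl member's.

The step from electronic energy to free energy changes the reaction energy of the vinyl member by +18.1 kcal/mol and that of the methyl member by +18.1 kcal/mol; the difference is -3.0 kcal/mol both times: unchanged to the tenth.

The count for this class covers 420 pairs built from 327 reactions: the median sizes are 18.2 kcal/mol for the shift of a reaction energy and 0.4 kcal/mol for the change of a difference; in eight pairs out of ten the change stays at 0.8 kcal/mol or less; a lower member is named in electronic energy in 264 pairs; in free energy that member stays lower in 225, gives way in none, and the call is too close in 39; that count includes this pair.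

For one more pair from the class, take the difference as it stands in electronic energy and use that value in free energy: eight pairs out of ten stay within 0.8 kcal/mol; in 225 of the 264 ranked pairs the lower member stays the same; the 0.4 kcal/mol of a difference compares with 18.2 kcal/mol for a reaction energy on its own: at least double; what is measured is the change of the kind of energy, not the error of the harmonic treatment.

In this pair the difference is the same to the tenth at both settings, within the rule's 0.8 kcal/mol; the methyl member stays the lower member, in electronic energy and in free energy.

How often such an estimate holds was counted on some computed cases of the class; for further cases it may hold less often.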